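What is the first thought on seeing `C[CH2:7][CH:2](C)[NH:1][O:5][CH:6]=O>>C/[CH:2]=[NH+:1]/[O-:5].C[CH2:7][CH:6]=O`? The forecaster thought of a fragmentation and recombination inside a single molecule. The forecaster pictured C7 moving from C2 to C6 as O5 let go of C6.

What do the structures themselves settle? C2 carries a methyl group, N1 and an ethyl group whose methylene carbon is C7. N1 is joined to O5, and O5 to the formyl carbon C6. The bonds C2-C7 and C6-O5 break, C7-C6 forms, and C2-N1 rises to a double bond. At the transition state the reacting atoms form a ring of five atoms: C7, C2, N1, O5 and C6.

What should the saddle point look like? The forecaster expected C6-O5 to be stretched there and C7-C6 to be still long. The forecaster reasoned that bond breaking and bond making would be about equally complete, so the transition state should lie near the middle of the path.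

What should the step cost? The forecaster judged an alkyl shift over three atoms through a small ring to be costly. The forecaster reasoned that carbon would bridge poorly between two partners. The forecaster argued that the five-membered ring would force poor overlap. Two sigma bonds would break while only one would form. The nitrogen lone pair and the formyl carbon as an acceptor were thought to lower the cost somewhat. The forecaster concluded that this help would leave most of the cost in place.

Is there a saddle point of the right kind? The optimised structure has a single imaginary frequency of 570i cm-1. Of the stretching of the three forming and breaking bonds in the imaginary mode, C7-C6 makes up 50%.

How long is the new carbon-carbon bond at that point? The optimised saddle point has C7-C6 measuring 2.11 Å at the transition state, set against C7-C6 measuring 1.51 Å at the product end of the path. The blind forecast of 2.10 Å for C7-C6 at the transition state is 0.01 Å shorter than the calculated value and counts as a hit.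

What of the carbon-oxygen bond? Along the path it runs from C6-O5 measuring 1.35 Å at the reactant end of the path to C6-O5 measuring 1.51 Å at the transition state. The forecast of 1.90 Å for C6-O5 is 0.39 Å longer than the calculated value.

And the third bond in play? The calculation takes it from C2-C7 measuring 1.54 Å at the reactant end of the path to C2-C7 measuring 2.37 Å at the transition state. C2-C7 at the transition state, 2.37 Å, is longer than C7-C6, 2.11 Å.

How far have the bonds come at the saddle point? By bond order is meant the Wiberg bond order in the IAO basis, by charge the IAO charge, at B3LYP-D3(BJ)/def2-SVP. The structure shows C7-C6 with a bond order of 0.46 at the transition state, C2-C7 with a bond order of 0.31 and C6-O5 with a bond order of 0.76. C7-C6 has covered 46% of the way to its product bond order. C2-C7 has covered 69% of the way to its product bond order. C6-O5 has covered 32% of the way to its product bond order. The three forming and breaking bonds have made 49% of their change in bond order on average, and the structure carries a synchronicity of 0.79 at the transition state. The blind forecast that the transition state would be central holds: this is a central transition state.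

Does the path break up into separate events? Along the path the bonds change in one stage, and along the path C2-C7 changes before C6-O5.

How do the charges on the two carbons at the new bond stand? The migrating carbon has -0.24 e on C7 at the reactant end of the path and -0.39 e on C7 at the transition state. The formyl carbon has 0.40 e on C6 at the reactant end of the path and 0.30 e on C6 at the transition state.

Last comes the question of energy. The level is ωB97M-V/def2-TZVP//B3LYP-D3(BJ)/def2-SVP in the gas phase and the energies are given in electronic energy, unless something else is named; a barrier is counted from the minimum at the reactant end of the path. The step carries a reaction energy in electronic energy between the minima at the two ends of the path at ωB97M-V/def2-TZVP//B3LYP-D3(BJ)/def2-SVP in the gas phase that comes to 25.5 kcal/mol. For the climb itself, keeping the structures of the saddle point and of the minima on both sides as B3LYP-D3(BJ)/def2-SVP gave them, the barrier in electronic energy above the minimum at the reactant end of the path in the gas phase is 81.0 kcal/mol at B3LYP-D3(BJ)/def2-SVP, 86.8 kcal/mol at M06-2X/def2-TZVP and 87.0 kcal/mol at ωB97M-V/def2-TZVP. The blind forecast of 50.0 kcal/mol for the barrier in electronic energy above the minimum at the reactant end of the path at ωB97M-V/def2-TZVP//B3LYP-D3(BJ)/def2-SVP in the gas phase lies 37.0 kcal/mol under the calculated value.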